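`C[C:2]1=[CH:8][CH2:6][S:4](=O)(=O)[CH2:7][CH:5]=[C:10]1C#N>>C/[C:2]([CH:8]=[CH2:6])=[C:10](\C#N)[CH:5]=[CH2:7].O=[S:4]=O`

`C[C:2]1=[CH:8][CH2:6][S:4](=O)(=O)[CH2:7][CH:5]=[C:10]1c1ccccn1>>C/[C:2]([CH:8]=[CH2:6])=[C:10](\c1ccccn1)[CH:5]=[CH2:7].O=[S:4]=O`

The pair shown is made of two reactions of a single class: from left to right as drawn, a cheletropic loss of sulfur dioxide from a 2,7-dihydrothiepine 1,1-dioxide to a hexa-1,3,5-triene whose middle double bond is cis along the chain each time.

The cyano member carries a cyano group on C10 and the 2-pyridyl member a 2-pyridyl group there; this is the single change between the two structures. On the left-hand side of each reaction stands one molecule, a seven-membered ring made up of S4, C6, C8, C2, C10, C5 and C7, with S4 carrying two oxygen atoms. On the right-hand side stand two molecules: sulfur dioxide, which holds S4 and its two oxygen atoms, and an open chain of six carbon atoms running from C6 through C8, C2, C10 and C5 to C7. In both reactions C6-S4 and C7-S4 break, and S4 keeps no bond to carbon. C6-C8 rises to a double bond, C2-C10 rises to a double bond, and C5-C7 rises to a double bond. C8-C2 drops to a single bond, and C10-C5 drops to a single bond. The changed group stands on C10 on both sides, attached directly to an atom whose bonds change: C10 is an end of C2-C10 and of C10-C5. In the ring of the left-hand side, C5 and C7 lie between C10 and S4. In the chain of the right-hand side, C10 is an inner atom, two bonds from the chain end C7.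

Structures are not part of the comparison: reactants and products are the gas-phase ones in both media; a reaction energy is, for both members, the difference between the separate, relaxed molecules of the two sides, left-hand side subtracted from right-hand side; what is compared throughout is the electronic reaction energy at B3LYP-D3(BJ)/def2-SVP; which member has the lower, that is the more negative, reaction energy is said only for differences above 1.0 kcal/mol. The reaction energies in the gas phase are 10.4 kcal/mol (the cyano member) and 18.4 kcal/mol (the 2-pyridyl member); the two differ by 8.0 kcal/mol, with the cyano member the lower. Taken in a conductor-like polarizable continuum model of acetonitrile, the reaction energy is 13.3 kcal/mol in the cyano member's case and 20.8 kcal/mol in the 2-pyridyl member's; the two differ by 7.5 kcal/mol, with the cyano member the lower. The difference, the 2-pyridyl member's reaction energy less the cyano member's, is what a formal exchange would cost or give: the 2-pyridyl member's reaction forwards together with the cyano member's backwards. The step from the gas phase to the conductor-like model of acetonitrile changes the reaction energy of the cyano member by +2.9 kcal/mol and that of the 2-pyridyl member by +2.4 kcal/mol; the difference was +8.0 kcal/mol and becomes +7.5 kcal/mol: a change of 0.5 kcal/mol. Within the class (128 counted pairs from 92 reactions), by size, reaction energies shift by 3.0 kcal/mol in the median and differences change by 0.4 kcal/mol; eight in ten differences change by no more than 0.7 kcal/mol; a lower member is named in the gas phase in 82 pairs; in the conductor-like model of acetonitrile that member stays lower in 70, gives way in none, and the call is too close in 12; this pair was itself counted. If the pair is a new one of this class, take the difference as it stands in the gas phase and use that value in the conductor-like model of acetonitrile: eight pairs out of ten stay within 0.7 kcal/mol; the lower member stays the lower in 70 of 82 pairs that can be ranked; single reaction energies are shifted at least twice as much, 3.0 kcal/mol against 0.4 kcal/mol in the median; agreement between the two settings is counted; the accuracy of the continuum model is a separate matter. The rule, applied to this pair, misses by 0.5 kcal/mol, within the 0.7 kcal/mol allowed; and the cyano member keeps the lower reaction energy from the gas phase to the conductor-like model of acetonitrile.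

How often such an estimate holds was counted on some computed cases of the class; for further cases it may hold less often.

The gas-phase reaction energies are better taken from ωB97M-V/def2-TZVP, which on the same geometries gives +18.4 kcal/mol for the cyano member and +25.6 kcal/mol for the 2-pyridyl member.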